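A: Both sides of this step carry one and the same drawing: `[c:9]1(-[c:10]2[n:1]nn[n:8]2-[c:4]2[cH:5]cccc2)[cH:6]nc(N)n[c:3]1-c1cccc[cH:2]1`.

B: I read a six-membered ring with two ring nitrogens and an amino group on the carbon between them. At C9 it holds a five-membered ring made of four nitrogens and C10.

A: OrbMol v2 (a neural network potential) yielded both geometries and energies.

B: The bond to watch is C10-C9, the link between those two rings.

A: No bond forms or breaks: this is the passage of two joined aromatic rings through a common plane.

B: Now look at the neighbours of that bond. Next to the axis, C3 bears an aryl ring, C6 bears a hydrogen, N8 bears an aryl ring and N1 is bare. The group joined through N8-C4 turns as well.

A: The drawing leaves several things open. Which atom passes which when the rings line up? How far does the twist run? Does the link between the rings change its length? How tight do the contacts get, and does the angle at C10 open?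

B: In the flat form N8 lines up with C6, and N1 with C3. The torsion angle N8-C10-C9-C3 is 175° in the transition state.

A: And the other way round?

B: The passage with N8 facing C3 was not computed.

A: Then take the shape along the path we do have.

B: The twist of one ring against the other goes from about 85° at the start to 3° at the saddle point and to about 60° at the end. C10-C9 stays at 1.47 Å throughout. Where N8 passes C6, C4···H6 closes to 2.34 Å in the transition state. At the transition state, where N1 meets C3, N1···H2 is down to 2.87 Å. The angle N8-C10-C9 reads 127° at the transition state, against 126° at the start and 126° at the end.

A: What stands behind the energies?

B: The potential stands in for ωB97M-V in def2-TZVPD.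

A: What does the passage cost, and where does the path finish?

B: The zero is the starting minimum, in gas-phase electronic energy, except where stated. The turn takes an 8.1 kcal/mol barrier in electronic energy, or a barrier of 8.6 kcal/mol in free energy at 298 K, low modes after Grimme. The path began from one initial conformer.

A: And the finish?

B: The end lies 1.4 kcal/mol above the start in electronic energy. The free energy of the step at 298 K comes to 1.2 kcal/mol. The return passage takes 6.7 kcal/mol in electronic energy for the reverse step.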